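In `COC(=O)[C:2](C)=[N+:3]=[N-:7].C[C:1]#[C:4]C=O>>COC(=O)[C@@:2]1(C)[N:3]=[N:7][C:1](C)=[C:4]1C=O`, the carbon C2 carries a methyl group and a methyl ester group and stands next to N3, the middle nitrogen, with N7 at the end of the chain. Of the two alkyne carbons, C1 bears a methyl group and C4 an aldehyde group.

The step drawn here, read from left to right, is a 1,3-dipolar cycloaddition of a diazo compound to an alkyne.

Which bonds change? C2-C4 and N7-C1 are the two new bonds, and they close a ring of five atoms: C2, N3, N7, C1 and C4. C2-N3 drops to a single bond. C4-C1 is drawn triple on the left and double on the right. C2 ends as a ring carbon holding its methyl group and its ester group, while C4 keeps its aldehyde group and C1 its methyl group.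

Where do the structures come from? The saddle point, in which the reacting atoms form a ring of five atoms, and the minima on both sides were optimised at B3LYP-D3(BJ)/def2-SVP. Every other level named here is a single point on those structures. Two questions remain open: how high is the barrier at each level, and how far does each value stand from the one at the level of the geometry?

How high is the barrier, then? The level is B3LYP-D3(BJ)/def2-SVP in the gas phase, the energies are given in electronic energy and a barrier is counted from the separated molecules, unless something else is named. The calculation gives a barrier of 10.9 kcal/mol at B3LYP-D3(BJ)/def2-SVP in the gas phase, in electronic energy, above the separated molecules. A single point that differs in its basis set alone yields a barrier of 9.9 kcal/mol at B3LYP-D3(BJ)/6-31G(d)//B3LYP-D3(BJ)/def2-SVP in the gas phase, in electronic energy, above the separated molecules. That same basis set with another functional brings a barrier of 13.6 kcal/mol at M06-2X/6-31G(d)//B3LYP-D3(BJ)/def2-SVP in the gas phase, in electronic energy, above the separated molecules. With the basis set of the geometry and a third functional, the computed value is a barrier of 10.3 kcal/mol at PBE0-D3(BJ)/def2-SVP//B3LYP-D3(BJ)/def2-SVP in the gas phase, in electronic energy, above the separated molecules. Last comes a level that differs in functional and basis set, with a barrier of 16.5 kcal/mol at ωB97X-D/6-311+G(d,p)//B3LYP-D3(BJ)/def2-SVP in the gas phase, in electronic energy, above the separated molecules.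

What separates the two ends of the step? The level of the geometry gives a -49.6 kcal/mol reaction energy at B3LYP-D3(BJ)/def2-SVP in the gas phase, in electronic energy, between the separate, relaxed molecules of the two sides. The single point with the other basis set yields a -52.3 kcal/mol reaction energy at B3LYP-D3(BJ)/6-31G(d)//B3LYP-D3(BJ)/def2-SVP in the gas phase, in electronic energy, between the separate, relaxed molecules of the two sides. Its companion on that basis set brings a -54.2 kcal/mol reaction energy at M06-2X/6-31G(d)//B3LYP-D3(BJ)/def2-SVP in the gas phase, in electronic energy, between the separate, relaxed molecules of the two sides. The next single point arrives at a -57.4 kcal/mol reaction energy at PBE0-D3(BJ)/def2-SVP//B3LYP-D3(BJ)/def2-SVP in the gas phase, in electronic energy, between the separate, relaxed molecules of the two sides. The last one ends the series with a -51.7 kcal/mol reaction energy at ωB97X-D/6-311+G(d,p)//B3LYP-D3(BJ)/def2-SVP in the gas phase, in electronic energy, between the separate, relaxed molecules of the two sides.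

How far does each barrier stand from the value at the level of the geometry? Taking the levels in turn, in electronic energy in the gas phase, the change from B3LYP-D3(BJ)/def2-SVP to M06-2X/6-31G(d)//B3LYP-D3(BJ)/def2-SVP raises the barrier, counted from the separated molecules, by 2.7 kcal/mol. For the next level, in electronic energy in the gas phase, the change from B3LYP-D3(BJ)/def2-SVP to PBE0-D3(BJ)/def2-SVP//B3LYP-D3(BJ)/def2-SVP moves the barrier, counted from the separated molecules, by 0.6 kcal/mol: the two values count as about the same. Finally, in electronic energy in the gas phase, the change from B3LYP-D3(BJ)/def2-SVP to ωB97X-D/6-311+G(d,p)//B3LYP-D3(BJ)/def2-SVP raises the barrier, counted from the separated molecules, by 5.6 kcal/mol.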